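A: In `C[C-:5]([CH:7]=[CH2:9])[N+:4]#[C:3]c1ccoc1>>C[C:5]1=[CH:7][CH2:9][C:3](c2ccoc2)=[N:4]1`, the one bond that has to be made is C3-C9, and none has to be broken outright. In the same step C3-N4 drops from a triple to a double bond, C7-C9 drops to a single bond and C5-C7 rises to a double bond.

B: What happens to the formal charges as drawn?

A: The reactant carries a formal positive charge on N4 and a formal negative charge on C5. The product carries neither.

B: And what does the new bond close?

A: The product holds a five-membered ring of C3, N4, C5, C7 and C9, with the furan ring on C3 and the methyl group on C5 carried over. As drawn, from left to right, this step is a 1,5-electrocyclisation of a C-vinyl nitrile ylide.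

B: Where was the saddle point located?

A: The saddle point and the minima on both sides were optimised at B3LYP-D3(BJ)/def2-SVP in the gas phase. Every other level is a single point on those geometries.

B: Then two questions stay open. How high is the barrier at that level, and what do the other two levels make of this same saddle point?

A: One convention before any energy: what follows is electronic energy at B3LYP-D3(BJ)/def2-SVP in the gas phase, with each barrier counted from the reactant at its lowest located minimum, wherever nothing else is named.

B: Take the shifts before the barriers. What separates B3LYP-D3(BJ)/def2-SVP from B3LYP/def2-SVP?

A: At B3LYP-D3(BJ)/def2-SVP, in electronic energy, the D3(BJ) dispersion term lowers the barrier, counted from the reactant at its lowest located minimum, by 1.2 kcal/mol.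

B: And what does the move to ωB97X-D/6-311+G(d,p) do?

A: With B3LYP-D3(BJ)/def2-SVP as the reference, ωB97X-D/6-311+G(d,p)//B3LYP-D3(BJ)/def2-SVP moves the barrier, counted from the reactant at its lowest located minimum, by no more than 0.9 kcal/mol, in electronic energy in the gas phase: the two values count as about the same.

B: Now the barriers themselves, in the same order of levels.

A: With the saddle point and the minima on both sides kept as optimised at B3LYP-D3(BJ)/def2-SVP, the barrier in electronic energy above the reactant at its lowest located minimum in the gas phase comes to 10.6 kcal/mol at B3LYP-D3(BJ)/def2-SVP, 11.8 kcal/mol at B3LYP/def2-SVP and 9.7 kcal/mol at ωB97X-D/6-311+G(d,p).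

B: What lies between reactant and product, in that order again?

A: The ring closure comes with a reaction energy that comes to -44.0 kcal/mol in electronic energy between the reactant and the product, each at its lowest located minimum at B3LYP-D3(BJ)/def2-SVP in the gas phase. Next stands a reaction energy that comes to -42.9 kcal/mol in electronic energy between the reactant and the product, each at its lowest located minimum at B3LYP/def2-SVP//B3LYP-D3(BJ)/def2-SVP in the gas phase. Beside these two stands a reaction energy that comes to -50.6 kcal/mol in electronic energy between the reactant and the product, each at its lowest located minimum at ωB97X-D/6-311+G(d,p)//B3LYP-D3(BJ)/def2-SVP in the gas phase.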